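Read the drawing before believing anything about it: `C/C(CC#N)=[C:1]1\[CH2:5][C:9](=O)[O:2]1>>CC(CC#N)=[C:1]=[CH2:5].O=[C:9]=[O:2]`. The ring has four atoms. Its members are C1, C5, C9 and O2. C1 carries an exocyclic double bond to a carbon that bears a methyl group and a chain ending in a cyano group. C5 is a methylene group between C1 and C9, and C9 carries the carbonyl oxygen. O2 links C9 back to C1. Two bonds break as drawn, C5-C9 and O2-C1. C5-C1 rises to a double bond, and C9-O2 rises to a double bond in the carbon dioxide.

The step drawn here, read from left to right, is a loss of carbon dioxide from a 4-alkylidene beta-lactone to an allene.

What could anyone foresee from the drawing alone? The forecaster reasoned that O2-C1 would lengthen first because the ester oxygen could carry charge with the carbonyl. It thought that the trigonal C1 would tolerate the developing positive character. C5-C9 should give way only then. The forecaster expected a single transition state roughly midway with both bonds stretched. It pictured one continuous stage with no intermediate plateau. The forecaster argued that two strong single bonds had to break with only the opening of the ring and the stability of carbon dioxide in return. The forecaster inferred a figure for the barrier from that balance.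

A sceptic checks such reasoning against numbers, and numbers need their terms pinned down. The level is B3LYP-D3(BJ)/def2-SVP in the gas phase and the energies are given in electronic energy, unless something else is named; a barrier is counted from the minimum at the reactant end of the path. Charges are IAO charges and bond orders are Wiberg bond orders in the IAO basis.

Where do O2-C1 and C5-C9 stand on the way up? 27% into the stretch of the path in which the bonds change, the electronic energy at B3LYP-D3(BJ)/def2-SVP in the gas phase stands at 30.0 kcal/mol above the minimum at the reactant end of the path; C5-C9 is 1.58 Å long (bond order 0.88), O2-C1 is 1.87 Å long (0.67).

And what is left of the same two bonds further up? 57% into that stretch the energy stands at 47.1 kcal/mol; C5-C9 is 1.79 Å long (bond order 0.55), O2-C1 is 2.15 Å long (0.20).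

Is that point the saddle? The transition state comes at 57% of the stretch of the path in which the bonds change.

How far along is that, judged by the bonds themselves? The blind forecast that the transition state would be central does not hold: judged by how far the bond changes have come at the transition state, 61% on average (under 40% early, over 60% late), the transition state is late; the per cent of the stretch says where it lies on the way, which is another measure.

Which of the two, O2-C1 or C5-C9, has moved further at that point? O2-C1 is further along than C5-C9 at the transition state.

Do the two bonds change together or one after the other? The blind forecast that O2-C1 would change before C5-C9 along the path holds: along the path O2-C1 changes before C5-C9. In figures, O2-C1 reaches half of its change at 41% of the stretch of the path in which the bonds change; C5-C9 reaches half of its change at 61% of that stretch.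

As for the shape of the profile, the blind forecast that the path would run in one stage holds: the path has a single stage.

How high is the climb? One figure is a barrier of 51.0 kcal/mol in electronic energy above the minimum at the reactant end of the path at ωB97M-V/def2-TZVP//B3LYP-D3(BJ)/def2-SVP in the gas phase. The path's own figure is a barrier of 47.1 kcal/mol in electronic energy above the minimum at the reactant end of the path at B3LYP-D3(BJ)/def2-SVP in the gas phase. The blind forecast of 35.0 kcal/mol for the barrier in electronic energy above the minimum at the reactant end of the path at B3LYP-D3(BJ)/def2-SVP in the gas phase came out 12.1 kcal/mol too low.

The point at 57% of the stretch of the path in which the bonds change is not the path's end: its energy stands 50.0 kcal/mol above the minimum at the product end of the path. The whole step has a reaction energy of -2.9 kcal/mol in electronic energy between the minima at the two ends of the path at B3LYP-D3(BJ)/def2-SVP in the gas phase.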